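The forecaster's first thought on seeing `C[N+:9](=[CH2:3])[N-:1]C(=O)C(F)(F)F.C/[CH:4]=[CH:5]\OC(F)(F)F>>C[N:9]1[CH2:3][C@H:4](C)[C@H:5](OC(F)(F)F)[N:1]1C(=O)C(F)(F)F` was that the two new contacts would be unequal at the transition state. The step drawn here, read from left to right, is a 1,3-dipolar cycloaddition of an azomethine imine to an alkene. Partner A is `[CH2:3]=[N+:9](C)[N-:1]C(=O)C(F)(F)F`, which bears N1, C3 and N9, and partner B is `C/[CH:4]=[CH:5]\OC(F)(F)F`, which bears C4 and C5. Partner A carries a trifluoroacetyl group on N1 and a methyl group on N9, and C3 is its methylene end. Partner B carries a methyl group on C4 and a trifluoromethoxy group on C5. C3-C4 and N1-C5 are the new bonds. C3-N9 drops to a single bond, and C4-C5 drops to a single bond. The product holds a five-membered ring.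

What should decide the inequality? The forecaster reasoned that the trifluoroacetyl group would drain density from partner A and make C3 its more electrophilic end. The forecaster argued that the oxygen lone pair would push density onto C4. C3-C4 should then be the more advanced contact, and N1-C5 should stay considerably longer. How high should the climb be? The forecaster thought that the trifluoromethyl group would weaken the donation from oxygen. That should keep the barrier from falling as low as with a stronger donor. The forecaster assumed that the reactivity of partner A would pull the other way. The forecaster judged the barrier from these two pulls. And where on the path should the transition state stand? The forecaster concluded that it would be central, with one bond clearly in front and neither close to its final length.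

Before any distance means anything, one must ask how many stages the path has. The path has a single stage, and the saddle point has a single imaginary frequency of 342i cm-1. The new carbon-carbon bond is the first thing to measure. The optimised structure has a C3-C4 distance of 2.10 Å at the transition state. The forecast of 2.15 Å for C3-C4 came out 0.05 Å too long, which counts as a hit. For scale, compare a C3-C4 distance of 1.53 Å at the product end of the path. And the contact between the nitrogen and the oxygen-bearing carbon? The same structure shows an N1-C5 distance of 2.38 Å at the transition state. The forecast of 2.50 Å for N1-C5 came out 0.12 Å too long, which counts as a hit. For scale again, take an N1-C5 distance of 1.45 Å at the product end of the path.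

How much bond do those distances carry? The bond orders are of Wiberg's kind, in the IAO basis and the charges are IAO charges, at B3LYP-D3(BJ)/def2-SVP. The saddle point shows a bond order of 0.41 for C3-C4 at the transition state and a bond order of 0.23 for N1-C5. Of the bonds drawn double in the partners, the calculation has a bond order of 1.37 for C3-N9 and a bond order of 1.48 for C4-C5. How far along the way do the forming bonds stand? C3-C4 has covered 42% of the way to its product bond order, and N1-C5 has covered 23% of the way to its product bond order. On average the two forming bonds stand at 32% of their change in bond order. The blind forecast that the transition state would be central does not hold: this is an early transition state.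

Which motion carries the system across the saddle? C3-C4 makes up 86% of the stretching of the two forming bonds in the imaginary mode, and N1-C5 makes up 14% of the stretching of the two forming bonds in the imaginary mode. Has charge passed between the partners by this point? Partner A has taken up 0.09 e of charge at the transition state, and partner B has given up 0.09 e of charge at the transition state.

What remains to be known is the cost of reaching this structure. What follows is electronic energy at ωB97M-V/def2-TZVP on geometries from B3LYP-D3(BJ)/def2-SVP in the gas phase, with each barrier counted from the complex of the two partners, wherever nothing else is named. The bill opens with 16.1 kcal/mol of electronic energy to distort partner A into its transition-state shape at B3LYP-D3(BJ)/def2-SVP in the gas phase. Next comes 10.1 kcal/mol of electronic energy to distort partner B into its transition-state shape at B3LYP-D3(BJ)/def2-SVP in the gas phase. The partners then meet with an electronic interaction energy of -19.3 kcal/mol between the two distorted partners at the transition state at B3LYP-D3(BJ)/def2-SVP in the gas phase. The step as a whole comes with a -39.7 kcal/mol reaction energy at ωB97M-V/def2-TZVP//B3LYP-D3(BJ)/def2-SVP in the gas phase, in electronic energy, between the minima at the two ends of the path. Two barriers remain to be read. The first is a barrier of 7.0 kcal/mol at B3LYP-D3(BJ)/def2-SVP in the gas phase, in electronic energy, above the separated molecules. The second is a barrier of 16.4 kcal/mol at ωB97M-V/def2-TZVP//B3LYP-D3(BJ)/def2-SVP in the gas phase, in electronic energy, above the complex of the two partners. The blind forecast of 15.5 kcal/mol for the barrier in electronic energy above the complex of the two partners at ωB97M-V/def2-TZVP//B3LYP-D3(BJ)/def2-SVP in the gas phase came out 0.9 kcal/mol too low, which counts as a hit.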